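Which bonds change in `C[N+:3](=[CH2:7])[CH-:6]/[CH:8]=[C:1](/C1CC1)[CH3:2]>>C[N:3]([CH3:7])/[CH:6]=[CH:8]\[C:1](C1CC1)=[CH2:2]`, and what stands on each side of it?

H2-C7 has to be made and H2-C2 has to be broken: H2 leaves C2 and ends on C7. As drawn, from left to right, this step is a [1,6] shift of hydrogen from a methyl group, cis to the dipole on the far carbon of the vinyl group, to the methylene end of a vinyl azomethine ylide, giving an N-methyl-1-aminodiene. On the left stands the ylide, a single molecule with two formal charges, the positive one on N3 and the negative one on C6. N3-C7 is drawn there as a double bond, and C7 is a methylene carbon. C2 is the methyl carbon that gives up H2. It is drawn cis to C6 across the double bond between C1 and C8. On the right stands the aminodiene, and it carries no formal charge at all. C7 is a methyl carbon on this side, holding the former H2, and N3 bears two methyl groups. Four further bonds differ in the drawing. N3-C7 drops to a single bond. C8-C6 rises to a double bond. C1-C8 drops to a single bond. C2-C1 rises to a double bond, and C2 is the methylene end of the diene, with two hydrogens left on it. The product is drawn with N3 and C1 cis on the new double bond between C6 and C8. Beyond the methyl group named in the class, C1 carries a cyclopropyl group on both sides, and N3 carries the methyl group that stays on it throughout.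

The two reaction energies told here are taken between the reactant and the product, each at its lowest located minimum, as the product side's energy less the reactant side's; in this class one molecule becomes another; geometries, harmonic frequencies and energies are all computed at B3LYP-D3(BJ)/def2-SVP in the gas phase. This step has an electronic reaction energy of -20.7 kcal/mol; with zero-point energy it stands at -19.7 kcal/mol: a correction of +1.0 kcal/mol. Every vibration keeps some energy even at absolute zero, its zero-point energy, and the correction is the change of that energy; the number of molecules stays the same, so no free motion is traded for vibration: the correction comes from vibrations that have grown stiffer or softer. Over 17,607 computed steps of every class in which one molecule becomes another (up to 26 non-hydrogen atoms), the median of the corrections is 0.0 kcal/mol and four in five fall between -0.9 kcal/mol and +1.9 kcal/mol; without a class to go by, the rule by the count of molecules gives the estimate: the electronic reaction energy itself, with a margin of 1.9 kcal/mol. Narrowed to this class (127 counted steps) the median correction is +1.0 kcal/mol and four in five fall between +0.6 kcal/mol and +1.6 kcal/mol; this step lies inside that range. With the class known, add 1.0 kcal/mol to a further step's electronic reaction energy to get the one with zero-point energy, with a margin of 0.6 kcal/mol (how far that range reaches from its median: at least four in five of the counted steps stay within that margin); the two margins come from how far the corrections scatter; the error of the level itself is in neither; this class's margin exceeds half of its median correction (0.6 kcal/mol against 1.0 kcal/mol): four in five counted steps are corrected the same way, by anything from +0.6 kcal/mol to +1.6 kcal/mol, so the class's rule gives the sign rather than the amount. Worked on this step, the rule by the count of molecules keeps -20.7 kcal/mol; the calculation has -19.7 kcal/mol; the two lie 1.0 kcal/mol apart, inside the count's margin of 1.9 kcal/mol. With the class's median, -20.7 kcal/mol plus 1.0 kcal/mol, the estimate for this step, -19.7 kcal/mol, meets the computed value to the tenth; of the two the class's rule lands nearer.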